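`Clc1cccc(/[CH:8]=[S+:3]/[O-:1])c1.C[C:7]#[C:5]C(F)F`

Notes on the sulfine step. On one partner, C8 carries a hydrogen and a chlorophenyl ring, with the chlorine meta to C8. C8 is double-bonded to S3, which bears the formal plus charge, and O1 sits on S3 with the formal minus charge. On the other partner, a triple bond joins C7, which carries a methyl group, to C5, which carries a difluoromethyl group. The whole thing as drawn: `Clc1cccc(/[CH:8]=[S+:3]/[O-:1])c1.C[C:7]#[C:5]C(F)F>>C[C:7]1=[C:5](C(F)F)[C@H:8](c2cccc(Cl)c2)[S:3][O:1]1`.

As drawn, from left to right, this step is a 1,3-dipolar cycloaddition of a sulfine (a thiocarbonyl oxide) to an alkyne.

Reading the two sides against each other: C8-C5 and O1-C7 are the two new bonds. The product is a five-membered ring running C8, S3, O1, C7, C5. So the methyl-bearing alkyne carbon ends up on oxygen, and the difluoromethyl-bearing alkyne carbon ends up on C8. C8-S3 drops to a single bond. C5-C7 is drawn double in the product, and O1-S3 is drawn single on both sides. The formal charges on S3 and O1 are gone as drawn. C8 is a stereocentre in the product, still holding its hydrogen and the chlorophenyl ring.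

The drawing leaves open the place and the height of the saddle point, and those are what I want from the path. For the numbers below, what follows is electronic energy at B3LYP-D3(BJ)/def2-SVP in the gas phase wherever nothing else is named, with each barrier counted from the complex of the two partners. Bond orders are Wiberg bond orders in the IAO basis.

Where does the transition state lie? The transition state lies at 41% of the stretch of the path in which the bonds change. Looking at C8-C5 and O1-C7, 41% into the stretch of the path in which the bonds change, the electronic energy at B3LYP-D3(BJ)/def2-SVP in the gas phase stands at 16.0 kcal/mol above the complex of the two partners; C8-C5 is 2.24 Å long (bond order 0.31), O1-C7 is 2.15 Å long (0.28).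

How high is the barrier? The calculation gives a 16.0 kcal/mol barrier in electronic energy above the complex of the two partners at B3LYP-D3(BJ)/def2-SVP in the gas phase. Right beside it stands a 21.4 kcal/mol barrier in electronic energy above the complex of the two partners at ωB97M-V/def2-TZVP//B3LYP-D3(BJ)/def2-SVP in the gas phase.

How far have the two forming bonds come in bond order at the transition state? The two forming bonds have made 29% of their change in bond order at the transition state, on average: by that measure (under 40% early, over 60% late) it is early; where it lies on the way, in per cent of the stretch, is another measure. The path has a single stage.

Now back to the atoms on the product side of the saddle point, with C8 and C5 as one pair and O1 and C7 as the other. Looking again at C8-C5 and O1-C7, 97% into the stretch of the path in which the bonds change, the electronic energy at B3LYP-D3(BJ)/def2-SVP in the gas phase stands at 35.0 kcal/mol below the complex of the two partners; C8-C5 is 1.62 Å long (bond order 0.93), O1-C7 is 1.42 Å long (1.01).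

At 97% of that stretch the path is not yet at its end: the energy there lies 20.8 kcal/mol above the minimum at the product end of the path. The calculation gives a reaction energy of -55.8 kcal/mol in electronic energy between the minima at the two ends of the path at B3LYP-D3(BJ)/def2-SVP in the gas phase. A basis as small as def2-SVP describes oxidised sulfur poorly. On the same geometries the more reliable ωB97M-V/def2-TZVP gives this step a reaction energy of -50.4 kcal/mol.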